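Note to self, on one step. The diene `[CH2:7]=[CH:6][C:3](=[CH2:4])S(C)(=O)=O` carries a methylsulfonyl group on C3, and C3 is bonded to the terminal methylene C4 and to the vinyl arm C6 and C7. The partner `[O:1]=[CH:9]C1OCCO1` is an aldehyde: C9 bears O1 and one hydrogen, and it is attached to a five-membered ring with two oxygens. The whole step as drawn: `CS(=O)(=O)[C:3]([CH:6]=[CH2:7])=[CH2:4].C1COC([CH:9]=[O:1])O1>>CS(=O)(=O)[C:3]1=[CH:6][CH2:7][O:1][C@H:9](C2OCCO2)[CH2:4]1`. As drawn, from left to right, this step is a hetero-Diels-Alder reaction of a diene with a heterodienophile.

Reading the two sides against each other, two bonds form, C4-C9 and C7-O1. C9-O1 drops to a single bond, C4-C3 and C6-C7 each drop to a single bond, and C3-C6 rises to a double bond. The product has a six-membered ring with one oxygen in it, and the sulfonyl group stays on C3.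

The saddle point and the minima on both sides were optimised at B3LYP-D3(BJ)/def2-SVP in gas phase, and the other two levels are single points on those geometries. At the saddle point the reacting atoms form a ring of six atoms, and the shape is endo. How high is the barrier at each level, and how many kcal/mol lie between them?

To keep the convention straight: unless something else is named, an energy here is an electronic energy at B3LYP-D3(BJ)/def2-SVP in the gas phase and a barrier is counted from the separated molecules. The geometry's own level gives a barrier of 8.3 kcal/mol at B3LYP-D3(BJ)/def2-SVP in the gas phase, in electronic energy, above the separated molecules. For the first single-point level, the calculation has a barrier of 19.1 kcal/mol at B3LYP/def2-SVP//B3LYP-D3(BJ)/def2-SVP in the gas phase, in electronic energy, above the separated molecules. The other single-point level, on the same structures, comes out with a barrier of 13.2 kcal/mol at ωB97X-D/def2-SVP//B3LYP-D3(BJ)/def2-SVP in the gas phase, in electronic energy, above the separated molecules.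

Now the reaction energies, level by level, for the closing of the ring. The geometry's own level has a -38.4 kcal/mol reaction energy at B3LYP-D3(BJ)/def2-SVP in the gas phase, in electronic energy, between the separate, relaxed molecules of the two sides. Next stands a -29.6 kcal/mol reaction energy at B3LYP/def2-SVP//B3LYP-D3(BJ)/def2-SVP in the gas phase, in electronic energy, between the separate, relaxed molecules of the two sides. The third entry is a -43.6 kcal/mol reaction energy at ωB97X-D/def2-SVP//B3LYP-D3(BJ)/def2-SVP in the gas phase, in electronic energy, between the separate, relaxed molecules of the two sides.

Back to the barrier, for the gap at each single-point level, in the same sequence as above. With B3LYP-D3(BJ)/def2-SVP as the reference, B3LYP/def2-SVP//B3LYP-D3(BJ)/def2-SVP gives a barrier, counted from the separated molecules, that is 10.8 kcal/mol higher, in electronic energy in the gas phase. For the remaining level, with B3LYP-D3(BJ)/def2-SVP as the reference, ωB97X-D/def2-SVP//B3LYP-D3(BJ)/def2-SVP gives a barrier, counted from the separated molecules, that is 4.9 kcal/mol higher, in electronic energy in the gas phase. Outside that comparison, ωB97M-V/def2-TZVP, which benchmarks usually find more accurate, gives this step a barrier of 17.4 kcal/mol and a reaction energy of -36.3 kcal/mol on the same geometries.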